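Look at `c1cc([CH:8]=[CH2:2])cs1.Fc1cc(F)cc([C:7](=[O:10])[O:1][OH:5])c1>>c1cc([C@@H:8]2[CH2:2][O:5]2)cs1.Fc1cc(F)cc([C:7]([OH:10])=[O:1])c1` and list the bonds. C2-O5, C8-O5 and H5-O10 have to be made; O5-H5 and O5-O1 have to be broken. On the acid side, C7-O10 drops to a single bond and O1-C7 rises to a double bond, while C2-C8 in the vinyl group drops to a single bond. O5 ends up in a three-membered ring with C2 and C8, and H5 ends up on O10.

As drawn, from left to right, this step is an epoxidation of an alkene by a peracid (the Prilezhaev reaction).

Anyone planning this step has plain questions. How high is the barrier, how much energy comes out, and how far do those two numbers differ from one level of theory to the next?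

The saddle point and the minima on both sides were optimised at B3LYP-D3(BJ)/def2-SVP, and each further level here is a single point on those geometries. What follows is electronic energy at B3LYP-D3(BJ)/def2-SVP in the gas phase wherever nothing else is named, with each barrier counted from the separated molecules. On that footing, the step has a barrier of 9.7 kcal/mol in electronic energy above the separated molecules at B3LYP-D3(BJ)/def2-SVP in the gas phase. Its overall energy change is a -46.3 kcal/mol reaction energy in electronic energy between the separate, relaxed molecules of the two sides at B3LYP-D3(BJ)/def2-SVP in the gas phase.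

Now keep the basis set and take the dispersion term away. That leaves a barrier of 13.9 kcal/mol in electronic energy above the separated molecules at B3LYP/def2-SVP//B3LYP-D3(BJ)/def2-SVP in the gas phase. The two sides of the equation then stand apart by a -46.5 kcal/mol reaction energy in electronic energy between the separate, relaxed molecules of the two sides at B3LYP/def2-SVP//B3LYP-D3(BJ)/def2-SVP in the gas phase. At B3LYP-D3(BJ)/def2-SVP, in electronic energy, the D3(BJ) dispersion term lowers the barrier, counted from the separated molecules, by 4.2 kcal/mol.

Next, swap the basis set and put the dispersion term back. The step now shows a barrier of 7.6 kcal/mol in electronic energy above the separated molecules at B3LYP-D3(BJ)/6-31G(d)//B3LYP-D3(BJ)/def2-SVP in the gas phase. Its overall energy change is a -44.8 kcal/mol reaction energy in electronic energy between the separate, relaxed molecules of the two sides at B3LYP-D3(BJ)/6-31G(d)//B3LYP-D3(BJ)/def2-SVP in the gas phase. Going from B3LYP-D3(BJ)/def2-SVP to B3LYP-D3(BJ)/6-31G(d)//B3LYP-D3(BJ)/def2-SVP, in electronic energy in the gas phase, lowers the barrier, counted from the separated molecules, by 2.1 kcal/mol.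

Take the dispersion term away again on that basis set. The calculation gives a barrier of 11.8 kcal/mol in electronic energy above the separated molecules at B3LYP/6-31G(d)//B3LYP-D3(BJ)/def2-SVP in the gas phase. Beside it stands a -45.0 kcal/mol reaction energy in electronic energy between the separate, relaxed molecules of the two sides at B3LYP/6-31G(d)//B3LYP-D3(BJ)/def2-SVP in the gas phase. Going from B3LYP-D3(BJ)/def2-SVP to B3LYP/6-31G(d)//B3LYP-D3(BJ)/def2-SVP, in electronic energy in the gas phase, raises the barrier, counted from the separated molecules, by 2.1 kcal/mol.

A third basis set remains, with the dispersion term in place. Here the step has a barrier of 10.4 kcal/mol in electronic energy above the separated molecules at B3LYP-D3(BJ)/def2-TZVP//B3LYP-D3(BJ)/def2-SVP in the gas phase. The overall change comes out as a -43.6 kcal/mol reaction energy in electronic energy between the separate, relaxed molecules of the two sides at B3LYP-D3(BJ)/def2-TZVP//B3LYP-D3(BJ)/def2-SVP in the gas phase. Going from B3LYP-D3(BJ)/def2-SVP to B3LYP-D3(BJ)/def2-TZVP//B3LYP-D3(BJ)/def2-SVP, in electronic energy in the gas phase, moves the barrier, counted from the separated molecules, by 0.7 kcal/mol, which counts as about the same.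

One level is left, with a different functional and a different basis set on the same structures. It puts the step at a barrier of 17.9 kcal/mol in electronic energy above the separated molecules at ωB97X-D/6-311+G(d,p)//B3LYP-D3(BJ)/def2-SVP in the gas phase. The overall change there is a -51.2 kcal/mol reaction energy in electronic energy between the separate, relaxed molecules of the two sides at ωB97X-D/6-311+G(d,p)//B3LYP-D3(BJ)/def2-SVP in the gas phase. Going from B3LYP-D3(BJ)/def2-SVP to ωB97X-D/6-311+G(d,p)//B3LYP-D3(BJ)/def2-SVP, in electronic energy in the gas phase, raises the barrier, counted from the separated molecules, by 8.2 kcal/mol.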